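Question: for the rearrangement `C/[CH:1]=[CH:3]\[C:9](=[O:7])[O:4]N>>C[C@@H:1]([O:4]N)[CH:3]=[C:9]=[O:7]`, how high is the barrier, and how does the number move when the level of theory is changed on the same set of optimised structures?

Answer. Start with the groups around the reacting atoms in `C/[CH:1]=[CH:3]\[C:9](=[O:7])[O:4]N`. C1 carries a methyl group and a hydrogen and is joined to C3 by a double bond. C3 is attached to the carbonyl carbon C9, which bears the carbonyl oxygen O7 and the single-bonded oxygen O4. O4 in turn carries an amino group. In the product `C[C@@H:1]([O:4]N)[CH:3]=[C:9]=[O:7]` the oxygen O4, still holding its amino group, sits on C1, and C3, C9 and O7 make up a ketene unit.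

The bond changes can be read from this comparison. C1-O4 forms. C9-O4 breaks. C3-C1 drops to a single bond. C9-C3 rises to a double bond. The oxygen thus migrates from one end of the three-carbon chain to the other, and at the saddle point the reacting atoms C1, C3, C9 and O4 form a ring of four atoms.

Two things are open. How high does this saddle point lie above the reactant? How does the product end compare in energy with the reactant end?

The convention for the energies comes next: barriers are counted from the minimum at the reactant end of the path; unless something else is named they are given in electronic energy, in the gas phase, at B3LYP-D3(BJ)/def2-SVP.

The saddle point and the minima on both sides were optimised at the level just named, and the other levels are single points on those structures. The calculation gives a 56.6 kcal/mol barrier in electronic energy above the minimum at the reactant end of the path at B3LYP-D3(BJ)/def2-SVP in the gas phase. For the whole step it gives a reaction energy of 23.2 kcal/mol in electronic energy between the minima at the two ends of the path at B3LYP-D3(BJ)/def2-SVP in the gas phase.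

Now the same functional with the dispersion term left out. The calculation gives a 57.5 kcal/mol barrier in electronic energy above the minimum at the reactant end of the path at B3LYP/def2-SVP//B3LYP-D3(BJ)/def2-SVP in the gas phase, along with a reaction energy of 23.9 kcal/mol in electronic energy between the minima at the two ends of the path at B3LYP/def2-SVP//B3LYP-D3(BJ)/def2-SVP in the gas phase. As for the correction itself, at B3LYP-D3(BJ)/def2-SVP, in electronic energy, the D3(BJ) dispersion term moves the barrier, counted from the minimum at the reactant end of the path, by 0.9 kcal/mol, which counts as about the same.

Then the other functional, with its own basis set. The calculation gives a 60.5 kcal/mol barrier in electronic energy above the minimum at the reactant end of the path at M06-2X/def2-TZVP//B3LYP-D3(BJ)/def2-SVP in the gas phase. The energy of the step comes out as a reaction energy of 20.1 kcal/mol in electronic energy between the minima at the two ends of the path at M06-2X/def2-TZVP//B3LYP-D3(BJ)/def2-SVP in the gas phase. Against the level of the geometries, going from B3LYP-D3(BJ)/def2-SVP to M06-2X/def2-TZVP//B3LYP-D3(BJ)/def2-SVP, in electronic energy in the gas phase, raises the barrier, counted from the minimum at the reactant end of the path, by 3.9 kcal/mol.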